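Start with what hangs on the atoms that react. In the ketene `O=[C:8]=[CH:1]Cl`, the end carbon C1 carries a chlorine and a hydrogen, and the central carbon C8 carries the ketene oxygen. In the aldehyde `COC(C[CH:2]=[O:6])OC`, C2 carries a hydrogen and is double-bonded to O6. Next to C2 stands a methylene group, and that leads on to a carbon with two methoxy groups. This acetal end stays as it is in the product `COC(C[C@H:2]1[O:6][C:8](=O)[C@@H:1]1Cl)OC`, which is drawn with a four-membered lactone ring. C1-C2 and C8-O6 are the new bonds. C1-C8 drops to a single bond, and so does C2-O6.

What would one expect from these drawings alone? The forecaster reasoned that C8 should be the most electrophilic site, helped by the chlorine on C1. The forecaster judged O6 to be the most nucleophilic site of the aldehyde. O6 should therefore reach C8 first and build up zwitterion-like character, with C8 enolate-like and C2 oxocarbenium-like. C1 would then carry negative charge and swing in to bond to C2 and close the ring. So the forecaster expected C8-O6 to change before C1-C2. With one bond clearly ahead of the other, the path was expected to run in two stages through a single saddle. The forecaster judged that the transition state would sit centrally, roughly midway between complex and product in total bonding. The forecaster reasoned that an unactivated aliphatic aldehyde with no Lewis acid should give a high barrier, and that the chlorine should bring it down somewhat.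

Now for the calculation. The level is B3LYP-D3(BJ)/def2-SVP in the gas phase and the energies are given in electronic energy, unless something else is named; a barrier is counted from the complex of the two partners, and bond orders are Wiberg bond orders in the IAO basis.

The distances to watch along the path are the two new bonds, C1-C2 and C8-O6. Take a point on the climb and read them there. 26% into the stretch of the path in which the bonds change, the electronic energy at B3LYP-D3(BJ)/def2-SVP in the gas phase stands at 17.0 kcal/mol above the complex of the two partners; C1-C2 is 2.48 Å long (bond order 0.16), C8-O6 is 1.83 Å long (0.36).

Next comes the top of the climb, and the question of where on the stretch it lies. The transition state lies at 33% of the stretch of the path in which the bonds change. The blind forecast that the transition state would be central does not hold: judged by how far the bond changes have come, the transition state is early.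

How high is that top? Its height comes out as an 18.1 kcal/mol barrier in electronic energy above the complex of the two partners at B3LYP-D3(BJ)/def2-SVP in the gas phase. Beside it stands a 20.9 kcal/mol barrier in electronic energy above the complex of the two partners at ωB97M-V/def2-TZVP//B3LYP-D3(BJ)/def2-SVP in the gas phase. For the height itself, the blind forecast of 28.0 kcal/mol for the barrier in electronic energy above the complex of the two partners at B3LYP-D3(BJ)/def2-SVP in the gas phase lies 9.9 kcal/mol over the calculated value.

Now the two new bonds again, each taken on its own. Where on the stretch does each one reach the middle of its change? C8-O6 reaches half of its change at 33% of the stretch of the path in which the bonds change. C1-C2 reaches half of its change at 45% of that stretch. Concerning the sequence, the blind forecast that C8-O6 would change before C1-C2 along the path has the numbers leaning its way: they put C8-O6 ahead, though not by enough on every measure for a firm call.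

The last place to look is the product end of the stretch, with the same two bonds in view. 98% into the stretch of the path in which the bonds change, the electronic energy at B3LYP-D3(BJ)/def2-SVP in the gas phase stands at 15.4 kcal/mol below the complex of the two partners; C1-C2 is 1.62 Å long (bond order 0.93), C8-O6 is 1.38 Å long (0.99). The blind forecast that the path would run in two stages does not hold: along the path the bonds change in one stage.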